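`O=[S@:5](c1c(F)c(F)c(F)c(F)c1F)[O:6][CH2:4][CH:2]=[CH2:3]`

The bonds of this step change inside a ring of five reacting atoms at the saddle point, S5, O6, C4, C2 and C3, and the reaction as drawn is `O=[S@:5](c1c(F)c(F)c(F)c(F)c1F)[O:6][CH2:4][CH:2]=[CH2:3]>>O=[S@@:5](c1c(F)c(F)c(F)c(F)c1F)([CH2:3][CH:2]=[CH2:4])=[O:6]`. The step drawn here, read from left to right, is a [2,3] rearrangement of an allyl sulfinate to an allyl sulfone. The reactant has the sulfur atom S5 at its centre. This sulfur carries a doubly bonded oxygen without a label, a pentafluorophenyl group and a single bond to O6, and these three different substituents are drawn with a defined configuration at S5. The pentafluorophenyl group is a benzene ring with a fluorine atom on each of the five carbons beside the one joined to S5. O6 holds the allyl chain through its methylene carbon C4. C4 bears two hydrogens and is singly bonded to C2, a methine carbon with one hydrogen. C2 is doubly bonded to C3, the methylene end of the chain, which carries two hydrogens and no other substituent. In the step, C3-S5 forms and C4-O6 breaks. C3-C2 drops to a single bond, C2-C4 rises to a double bond, and O6-S5 rises to a double bond. In the product, S5 bears two doubly bonded oxygens, the pentafluorophenyl group and the new bond to C3, and C4 is the methylene end of the new double bond to C2. B3LYP-D3(BJ)/def2-SVP, gas phase, for energies, geometries and harmonic frequencies alike; in this class one molecule passes through the saddle point, and both barriers count from the reactant at its lowest located minimum. To the electronic barrier is added the change in zero-point energy, the energy that a molecule's vibrations keep even at absolute zero. The electronic barrier of this step, 37.2 kcal/mol, becomes 36.1 kcal/mol with zero-point energy: the correction amounts to -1.1 kcal/mol. 48 of this class's steps give a median correction of -1.1 kcal/mol; their middle four fifths span -1.4 kcal/mol to -0.9 kcal/mol; the step told here lies inside that range. A margin of 0.3 kcal/mol around the electronic barrier less 1.1 kcal/mol took in at least four in five of these steps: keep it for a further step. 37.2 kcal/mol less 1.1 kcal/mol leaves 36.1 kcal/mol; computed: 36.1 kcal/mol; the gap, 0.0 kcal/mol, lies inside the margin.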